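I start from the drawing: `CO[c:2]1[cH:5][cH:9]o[cH:6]1.Clc1ccc(C[CH:1]=[O:3])cc1>>CO[C:2]1=[CH:5][C@@H:9]2O[C@H:6]1[O:3][C@H:1]2Cc1ccc(Cl)cc1`. The methoxy group sits on C2. C2 is bonded to C5 and to C6. C6 and C9 are the two ring carbons bonded to the furan oxygen. C1 is the aldehyde carbon, double-bonded to O3, and it carries a methylene group that leads to a chlorinated benzene ring. Two bonds form: C9-C1 and C6-O3. C5-C2 rises to a double bond. C1-O3 drops to a single bond, as do C2-C6 and C5-C9. In the product, C6 carries two oxygens.

As drawn, from left to right, this step is a hetero-Diels-Alder reaction of a diene with a heterodienophile.

What would one expect from these structures? The forecaster reasoned that the methoxy group should lower the barrier somewhat. It thought the carbonyl would be a reluctant partner. The forecaster argued that the furan would give up its delocalization. It reasoned that trading the carbonyl double bond for two new single bonds would repay this only in part. It expected the acetal carbon and the enol ether to tip the step slightly below zero.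

I need one convention before any energy. Energies are given in electronic energy at ωB97M-V/def2-TZVP//B3LYP-D3(BJ)/def2-SVP in the gas phase and a barrier is counted from the separated molecules, unless something else is named.

At the transition state the reacting atoms form a ring of six atoms, and the shape is exo. The calculation puts that saddle point at a barrier of 23.5 kcal/mol above the separated molecules, in electronic energy at ωB97M-V/def2-TZVP//B3LYP-D3(BJ)/def2-SVP in the gas phase. The blind forecast of 24.0 kcal/mol for the barrier in electronic energy above the separated molecules at ωB97M-V/def2-TZVP//B3LYP-D3(BJ)/def2-SVP in the gas phase came out 0.5 kcal/mol too high, which counts as a hit.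

Now I go through the kinds of energy, one at a time. Zero-point energy comes first, and I write down a barrier of 25.2 kcal/mol above the separated molecules, in electronic energy with zero-point energy at ωB97M-V/def2-TZVP//B3LYP-D3(BJ)/def2-SVP in the gas phase. Enthalpy is next, with a barrier of 24.4 kcal/mol above the separated molecules, in enthalpy at ωB97M-V/def2-TZVP//B3LYP-D3(BJ)/def2-SVP in the gas phase. Then comes free energy, and here I note a barrier of 39.0 kcal/mol above the separated molecules, in free energy (harmonic, 1 atm) at ωB97M-V/def2-TZVP//B3LYP-D3(BJ)/def2-SVP in the gas phase. At B3LYP-D3(BJ)/def2-SVP in the gas phase, free energy (harmonic, 1 atm) in place of electronic energy raises the barrier, counted from the separated molecules, by 15.5 kcal/mol.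

The low modes are my next stop. Grimme's treatment gives each vibration an entropy between that of a harmonic oscillator and that of a free rotor, the softer the vibration the closer to the rotor, while zero-point energy and enthalpy stay harmonic. With it I arrive at a barrier of 39.8 kcal/mol above the separated molecules, in free energy (low modes after Grimme, 1 atm) at ωB97M-V/def2-TZVP//B3LYP-D3(BJ)/def2-SVP in the gas phase.

The standard state remains. I take a barrier of 37.1 kcal/mol above the separated molecules, in free energy (harmonic, 1 M) at ωB97M-V/def2-TZVP//B3LYP-D3(BJ)/def2-SVP in the gas phase. Its low-mode partner is a barrier of 37.9 kcal/mol above the separated molecules, in free energy (low modes after Grimme, 1 M) at ωB97M-V/def2-TZVP//B3LYP-D3(BJ)/def2-SVP in the gas phase.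

That settles the climb, and I turn to where the step leads. The path closes with a 5.7 kcal/mol reaction energy between the minima at the two ends of the path, in electronic energy at ωB97M-V/def2-TZVP//B3LYP-D3(BJ)/def2-SVP in the gas phase. The geometry level shows a 13.2 kcal/mol reaction energy between the minima at the two ends of the path, in electronic energy at B3LYP-D3(BJ)/def2-SVP in the gas phase. The step also has a -5.8 kcal/mol reaction energy between the separate, relaxed molecules of the two sides, in electronic energy at ωB97M-V/def2-TZVP//B3LYP-D3(BJ)/def2-SVP in the gas phase. The blind forecast of -4.0 kcal/mol for the reaction energy in electronic energy between the separate, relaxed molecules of the two sides at ωB97M-V/def2-TZVP//B3LYP-D3(BJ)/def2-SVP in the gas phase came out 1.8 kcal/mol too high, which counts as a hit.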